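`C=C/[CH:4]=[CH:6]\[CH:7]=[CH:2]/[CH2:8]c1ccco1>>C=C[CH2:4]/[CH:6]=[CH:7]\[CH:2]=[CH:8]\c1ccco1`

`C=C/[CH:4]=[CH:6]\[CH:7]=[CH:2]/[CH2:8]C(F)(F)F>>C=C[CH2:4]/[CH:6]=[CH:7]\[CH:2]=[CH:8]\C(F)(F)F`

As drawn, from left to right, either reaction is a [1,5]-sigmatropic hydrogen shift.

The single change between the two structures is the group on C8: the 2-furyl member carries a 2-furyl group there, and the trifluoromethyl member carries a trifluoromethyl group. Every other atom of the two drawings is the same. Each reactant is an open-chain conjugated triene. A terminal vinyl group is attached to C4, C4 is double-bonded to C6, C6 is singly bonded to C7, C7 is double-bonded to C2, and C2 is singly bonded to C8. C8 is a saturated carbon that bears H8, another hydrogen and the varied group. In both members, H8 passes from C8 to C4: the H8-C8 bond breaks and the H8-C4 bond forms. Along the chain, C6-C4 drops to a single bond, C7-C6 rises to a double bond, C2-C7 drops to a single bond and C8-C2 rises to a double bond. The varied group stands directly on C8, a reacting atom, and the bonds within it stay as drawn. Each product contains a conjugated diene running through C6, C7, C2 and C8, with the varied group on C8. C4 is now a saturated carbon that bears the former H8 and links this diene to the unchanged vinyl group.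

The two barriers have the same kind of zero: the reactant at its lowest located minimum; at 1.0 kcal/mol or less a gap counts as too close to call; the kind of energy and the level stay the same throughout: electronic energy, at B3LYP-D3(BJ)/def2-SVP; one set of geometries, from the gas phase, serves both media.

In the gas phase the barrier is 35.2 kcal/mol for the 2-furyl member and 40.3 kcal/mol for the trifluoromethyl member, a gap of 5.1 kcal/mol with the 2-furyl member as the lower.

The 2-furyl member comes to a barrier of 35.6 kcal/mol in a conductor-like polarizable continuum model of toluene, the trifluoromethyl member to one of 41.0 kcal/mol, a gap of 5.4 kcal/mol with the 2-furyl member as the lower.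

The barriers move by +0.4 kcal/mol for the 2-furyl member and by +0.7 kcal/mol for the trifluoromethyl member between the gas phase and the conductor-like model of toluene; the gap between the two, counted as the trifluoromethyl member's barrier less the 2-furyl member's, changes from +5.1 kcal/mol to +5.4 kcal/mol, by 0.3 kcal/mol.

Across 155 counted pairs of 114 reactions in this class, by size, the median move is 0.2 kcal/mol for a barrier and 0.1 kcal/mol for a gap, and eight gaps of ten move by 0.3 kcal/mol or less; counted over the 61 pairs whose gap is called in the gas phase: the same order in the conductor-like model of toluene in 59, the other order in none, too close to call in 2; this pair is one of those counted.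

For a further pair of this class, carry the gap over from the gas phase to the conductor-like model of toluene unchanged and allow 0.3 kcal/mol, which covers eight cases of ten; a single barrier is another matter: its median move, 0.2 kcal/mol, is at least twice the gap's, 0.1 kcal/mol; these numbers are on the change of medium alone, not on how true the continuum model is.

Here the gap moves by 0.3 kcal/mol, which is within the allowance of 0.3 kcal/mol; the order of the two holds, with the 2-furyl member the lower in the gas phase as in the conductor-like model of toluene.

How often such an estimate holds was counted on some computed cases of the class; for further cases it may hold less often.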